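Which groups sit on the reacting atoms of `CCOC(=O)[C:3](/[CH:5]=[N:8]/C)=[N+:2]=[N-:1]>>CCOC(=O)[c:3]1[cH:5][n:8](C)[n:1][n:2]1`? C3 carries the ester group and the diazo unit, with N2 next to it and N1 at the end. C5 bears one hydrogen and links C3 to the imine nitrogen N8, and N8 bears a methyl group.

The step drawn here, read from left to right, is a ring closure of an alpha-diazoimine to a 1,2,3-triazole.

The new bond is N8-N1. The drawn product holds a five-membered ring.

What should the climb to that bond cost? The forecaster reasoned that the ester group on C3 would steady the open diazo compound and push the barrier up a little. It reasoned that bending the linear diazo unit would be the main cost.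

And what should the closure release? The forecaster expected the high-energy diazo group to vanish and an aromatic ring to appear, and it reasoned that both would pull the energy strongly down. The weak nitrogen-nitrogen single bond should give some of that back, and so should the lost conjugation of the ester at C3, though in fact the ester loses only its conjugation with the diazo group and is still conjugated with the triazole ring.

How high is the saddle point, then? Energies are given in electronic energy at ωB97M-V/def2-TZVP//B3LYP-D3(BJ)/def2-SVP in the gas phase, unless something else is named, and a barrier is counted from the reactant at its lowest located minimum. The calculation arrives at a barrier in electronic energy above the reactant at its lowest located minimum at ωB97M-V/def2-TZVP//B3LYP-D3(BJ)/def2-SVP in the gas phase that comes to 9.7 kcal/mol. The blind forecast of 22.0 kcal/mol for the barrier in electronic energy above the reactant at its lowest located minimum at ωB97M-V/def2-TZVP//B3LYP-D3(BJ)/def2-SVP in the gas phase was 12.3 kcal/mol too high.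

Does that number depend on the kind of energy quoted? The ladder goes on from there one kind of energy at a time. The first rung carries a barrier in electronic energy with zero-point energy above the reactant at its lowest located minimum at ωB97M-V/def2-TZVP//B3LYP-D3(BJ)/def2-SVP in the gas phase that comes to 9.6 kcal/mol. The next rung brings a barrier in enthalpy above the reactant at its lowest located minimum at ωB97M-V/def2-TZVP//B3LYP-D3(BJ)/def2-SVP in the gas phase that comes to 9.0 kcal/mol. Then comes a barrier in free energy (harmonic, 1 atm) above the reactant at its lowest located minimum at ωB97M-V/def2-TZVP//B3LYP-D3(BJ)/def2-SVP in the gas phase that comes to 10.2 kcal/mol. A second treatment of the soft vibrations gives a barrier in free energy (low modes after Grimme, 1 atm) above the reactant at its lowest located minimum at ωB97M-V/def2-TZVP//B3LYP-D3(BJ)/def2-SVP in the gas phase that comes to 10.2 kcal/mol.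

One choice remains on this ladder. For a dissolved species, the standard state of a free energy is the unit molar concentration, where the gas convention takes a unit pressure. With that state in place, the calculation reports a barrier in free energy (harmonic, 1 M) above the reactant at its lowest located minimum at ωB97M-V/def2-TZVP//B3LYP-D3(BJ)/def2-SVP in the gas phase that comes to 10.2 kcal/mol. The variant for the soft vibrations stands at a barrier in free energy (low modes after Grimme, 1 M) above the reactant at its lowest located minimum at ωB97M-V/def2-TZVP//B3LYP-D3(BJ)/def2-SVP in the gas phase that comes to 10.2 kcal/mol.

Where does the count begin? One molecule reacts here, so no partner has to be brought up. Beside the lowest minimum of the reactant, the path has its own end on the reactant side as a zero. That end yields a barrier in electronic energy above the minimum at the reactant end of the path at ωB97M-V/def2-TZVP//B3LYP-D3(BJ)/def2-SVP in the gas phase that comes to 9.7 kcal/mol.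

Where does the step lead? The path ends on a reaction energy of -21.6 kcal/mol in electronic energy between the minima at the two ends of the path at ωB97M-V/def2-TZVP//B3LYP-D3(BJ)/def2-SVP in the gas phase. A second figure for the same path is a reaction energy of -17.3 kcal/mol in electronic energy between the minima at the two ends of the path at B3LYP-D3(BJ)/def2-SVP in the gas phase. The last figure is a reaction energy of -21.6 kcal/mol in electronic energy between the separate, relaxed molecules of the two sides at ωB97M-V/def2-TZVP//B3LYP-D3(BJ)/def2-SVP in the gas phase. The blind forecast of -25.0 kcal/mol for the reaction energy in electronic energy between the separate, relaxed molecules of the two sides at ωB97M-V/def2-TZVP//B3LYP-D3(BJ)/def2-SVP in the gas phase was 3.4 kcal/mol too low.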